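In the reaction `c1(NC(c2ccc(cc2)-[c:2]2[n:8][n:5][c:3]([n:9][n:4]2)C)=O)c(C#N)c(-c2ccc(Cl)cc2)c(C#N)s1.[CH2:1]=[CH:10]OC>>c1c(-c2c(C#N)sc(NC(c3ccc(cc3)[C@@:2]34[N:4]=[N:9][C@:3]([N:5]=[N:8]4)([C@H:10](OC)[CH2:1]3)C)=O)c2C#N)ccc(Cl)c1`, the six-membered ring of the substrate carries a methyl group on C3 and an aryl ring on C2, and that aryl ring bears an amide carbonyl para to C2. In the methyl vinyl ether, C10 carries the methoxy group and C1 is the terminal methylene carbon. Within the ring, C2 is bonded to N8 and N4, and C3 is bonded to N5 and N9. Read left to right, the step is a cycloaddition of an alkene to a tetrazine, as far as the bicycle that still holds nitrogen. Two bonds form, C2-C1 and C3-C10. C1-C10 falls to a single bond, and N5-N8 and N4-N9 rise to double bonds.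

The forecaster was given the drawings, the bonds that change, the method and the questions, but no number. The forecaster reasoned that the methoxy group would push electron density onto C1 and that C1 should attack first and furthest. It reasoned that the para amide carbonyl would make the aryl ring mildly electron-withdrawing and, mistakenly, that C2 should therefore be the more electrophilic ring carbon, whereas an acceptor on one end of a diene favours the far end, here C3. The forecaster thought that the methyl group would slightly deactivate C3. It argued that the methoxy oxygen would stabilise the partial positive charge on C10 and that C10 would have little need to bond early. The forecaster concluded that C2-C1 should be clearly more advanced than C3-C10 at the transition state. The forecaster judged that the donor on the alkene and the aryl acceptor should lower the barrier, while the methyl group and the conjugation partly lost at C2 should raise it a little. It assumed that dispersion contact with the large substrate would lower the barrier slightly. Energies and coordinates were obtained with a neural network potential named OrbMol v2. The potential stands in for ωB97M-V/def2-TZVPD. Geometries and energies both include a correction from a small network trained on related steps at the potential's target DFT level.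

How far apart are the reacting carbons at the saddle point? In the calculation, the optimised structure has lengths of 1.98 Å for C2-C1 and 2.30 Å for C3-C10 at the transition state. The guess of 2.09 Å for C2-C1 came out 0.11 Å too long. The guess of 2.42 Å for C3-C10 ended up 0.12 Å too long. The next question is how far each bond has changed there. GFN2-xTB provided both the charges and the Wiberg bond orders. The computed structure carries a bond order of 0.42 for C2-C1 in the transition state and a bond order of 0.22 for C3-C10. It also has a bond order of 1.44 for C1-C10. The two nitrogen-nitrogen bonds show a bond order of 1.54 for N5-N8 and a bond order of 1.55 for N4-N9. For comparison, the calculation places C2-C1 at 1.55 Å at the product end of the path and C3-C10 at 1.56 Å at the end of the path.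

What remains is the energy of the step. Barriers count from the isolated molecules, as gas-phase electronic energy. For the step as drawn, the calculation returns a 14.1 kcal/mol barrier. The blind guess of 9.0 kcal/mol for the barrier was 5.1 kcal/mol too low. The overall balance of the step is a -20.4 kcal/mol reaction energy, between the separated, relaxed molecules of the two sides. The path was traced from one initial conformer.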